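`CO/[CH:9]=[CH:1]/[CH:4]=[CH:6]/C.FC[CH:5]=[O:2]`

A methoxy group is bonded to C9 at one end of the chain in `CO/[CH:9]=[CH:1]/[CH:4]=[CH:6]/C`, and a methyl group is bonded to C6 at the other end. In `FC[CH:5]=[O:2]`, a fluoromethyl group stands on the aldehyde carbon C5, which is double-bonded to O2. The step as drawn is `CO/[CH:9]=[CH:1]/[CH:4]=[CH:6]/C.FC[CH:5]=[O:2]>>CO[C@H:9]1[CH:1]=[CH:4][C@@H:6](C)[O:2][C@H:5]1CF`.

As drawn, from left to right, this step is a hetero-Diels-Alder reaction of a diene with a heterodienophile.

What changes in the drawing? C9-C5 and C6-O2 form. C5-O2 drops to a single bond, C9-C1 and C4-C6 drop to single bonds, and C1-C4 rises to a double bond. The drawn product holds a ring of six atoms: C9, C1, C4, C6, O2 and C5.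

How hard should this step be? From the structures one would expect the methoxy group to activate the diene and the fluorine to activate the aldehyde. The forecaster reasoned that this pair should meet a barrier considerably below that of an unactivated pair. Charge transfer at an asynchronous transition state should help further. The forecaster reasoned that two pi bonds would give way to two sigma bonds and that the new carbon-oxygen sigma bond would be strong. The strong carbonyl pi bond and the lost conjugation of the diene should temper the release of energy, though the step should still run downhill.

How high is the climb in the calculation? What follows is electronic energy at ωB97M-V/def2-TZVP on geometries from B3LYP-D3(BJ)/def2-SVP in the gas phase, with each barrier counted from the separated molecules, wherever nothing else is named. The two molecules face a 23.3 kcal/mol barrier in electronic energy above the separated molecules at ωB97M-V/def2-TZVP//B3LYP-D3(BJ)/def2-SVP in the gas phase. The blind forecast of 18.0 kcal/mol for the barrier in electronic energy above the separated molecules at ωB97M-V/def2-TZVP//B3LYP-D3(BJ)/def2-SVP in the gas phase was 5.3 kcal/mol too low.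

What happens to that barrier as the kind of energy changes? Zero-point energy is the vibrational energy that a molecule keeps even in its lowest state. With this term included, the pair faces a 25.8 kcal/mol barrier in electronic energy with zero-point energy above the separated molecules at ωB97M-V/def2-TZVP//B3LYP-D3(BJ)/def2-SVP in the gas phase. The next kind of energy gives a 24.6 kcal/mol barrier in enthalpy above the separated molecules at ωB97M-V/def2-TZVP//B3LYP-D3(BJ)/def2-SVP in the gas phase. Then comes a 39.8 kcal/mol barrier in free energy (harmonic, 1 atm) above the separated molecules at ωB97M-V/def2-TZVP//B3LYP-D3(BJ)/def2-SVP in the gas phase. The treatment of the low modes gives a 39.9 kcal/mol barrier in free energy (low modes after Grimme, 1 atm) above the separated molecules at ωB97M-V/def2-TZVP//B3LYP-D3(BJ)/def2-SVP in the gas phase. A change of standard state brings a 37.9 kcal/mol barrier in free energy (harmonic, 1 M) above the separated molecules at ωB97M-V/def2-TZVP//B3LYP-D3(BJ)/def2-SVP in the gas phase. With both changes made, the calculation has a 38.0 kcal/mol barrier in free energy (low modes after Grimme, 1 M) above the separated molecules at ωB97M-V/def2-TZVP//B3LYP-D3(BJ)/def2-SVP in the gas phase.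

Where else can the count begin? The two molecules can also start from the complex that they form at the reactant end of the path. From that minimum the climb comes out as a 27.0 kcal/mol barrier in electronic energy above the complex of the two partners at ωB97M-V/def2-TZVP//B3LYP-D3(BJ)/def2-SVP in the gas phase. Beside it stands a 31.3 kcal/mol barrier in free energy (harmonic, 1 M) above the complex of the two partners at ωB97M-V/def2-TZVP//B3LYP-D3(BJ)/def2-SVP in the gas phase.

Where does the step lead?

The step has a -14.2 kcal/mol reaction energy in electronic energy between the minima at the two ends of the path at ωB97M-V/def2-TZVP//B3LYP-D3(BJ)/def2-SVP in the gas phase. The path also has a -11.1 kcal/mol reaction energy in electronic energy between the minima at the two ends of the path at B3LYP-D3(BJ)/def2-SVP in the gas phase. The two sides have a -25.6 kcal/mol reaction energy in electronic energy between the separate, relaxed molecules of the two sides at ωB97M-V/def2-TZVP//B3LYP-D3(BJ)/def2-SVP in the gas phase. The blind forecast of -21.0 kcal/mol for the reaction energy in electronic energy between the separate, relaxed molecules of the two sides at ωB97M-V/def2-TZVP//B3LYP-D3(BJ)/def2-SVP in the gas phase was 4.6 kcal/mol too high.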